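I start from the drawing: `C/[N+:2]([O-:1])=[CH:6]/C1CC1.COC[CH:9]=[CH2:4]>>COC[C@H:9]1[C@H:6](C2CC2)[N:2](C)[O:1][CH2:4]1`. C6 carries a cyclopropyl group and is double-bonded to N2. N2 carries a methyl group and O1, with a positive formal charge on N2 and a negative one on O1. In the other molecule, C9 carries a methoxymethyl group. C4 is a terminal methylene end.

As drawn, from left to right, this step is a 1,3-dipolar cycloaddition of a nitrone to an alkene.

Two bonds must form: C6-C9 and O1-C4. C6-N2 drops to a single bond. C9-C4 drops to a single bond. The product ring has five atoms: O1, N2, C6, C9 and C4.

How high is the climb? From these structures one would expect a nearly neutral pairing. The forecaster reasoned that the nitrone would be a moderately nucleophilic dipole and the alkene a weak donor. The forecaster reasoned that neither frontier interaction should be strongly favoured. The barrier should then lie in the range of unactivated alkenes. It thought the cyclopropyl group on C6 would stabilise the nitrone a little and nudge the barrier up.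

And the energy of the whole step? The forecaster reasoned that the step would trade a carbon-carbon pi bond and the pi character of the nitrone for two sigma bonds. It expected one of these to be a weak carbon-oxygen bond in a five-membered ring. It expected a step clearly exothermic and not dramatically so.

I commit to the endo transition state, with the reacting atoms in a ring of five. Now I need a convention. Unless something else is named, an energy here is an electronic energy at ωB97M-V/def2-TZVP on geometries from B3LYP-D3(BJ)/def2-SVP in the gas phase and a barrier is counted from the separated molecules. The calculation gives a barrier of 13.4 kcal/mol above the separated molecules, in electronic energy at ωB97M-V/def2-TZVP//B3LYP-D3(BJ)/def2-SVP in the gas phase.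

The blind forecast of 16.5 kcal/mol for the barrier in electronic energy above the separated molecules at ωB97M-V/def2-TZVP//B3LYP-D3(BJ)/def2-SVP in the gas phase turned out 3.1 kcal/mol too high.

That is the bare electronic energy, so I move on to the other kinds. Zero-point energy is the vibrational energy that a molecule keeps even in its lowest state. With it included I have a barrier of 15.3 kcal/mol above the separated molecules, in electronic energy with zero-point energy at ωB97M-V/def2-TZVP//B3LYP-D3(BJ)/def2-SVP in the gas phase. Enthalpy gives a barrier of 14.4 kcal/mol above the separated molecules, in enthalpy at ωB97M-V/def2-TZVP//B3LYP-D3(BJ)/def2-SVP in the gas phase. Free energy brings a barrier of 29.0 kcal/mol above the separated molecules, in free energy (harmonic, 1 atm) at ωB97M-V/def2-TZVP//B3LYP-D3(BJ)/def2-SVP in the gas phase. The treatment of the low modes brings a barrier of 29.2 kcal/mol above the separated molecules, in free energy (low modes after Grimme, 1 atm) at ωB97M-V/def2-TZVP//B3LYP-D3(BJ)/def2-SVP in the gas phase. I switch the standard state and note a barrier of 27.1 kcal/mol above the separated molecules, in free energy (harmonic, 1 M) at ωB97M-V/def2-TZVP//B3LYP-D3(BJ)/def2-SVP in the gas phase. Both switches at once leave me with a barrier of 27.3 kcal/mol above the separated molecules, in free energy (low modes after Grimme, 1 M) at ωB97M-V/def2-TZVP//B3LYP-D3(BJ)/def2-SVP in the gas phase.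

I turn to the level of theory. Level after level on the same structures (the saddle point and the minima on both sides, from B3LYP-D3(BJ)/def2-SVP), the barrier in electronic energy above the separated molecules in the gas phase reads 8.3 kcal/mol at B3LYP-D3(BJ)/def2-SVP, 7.6 kcal/mol at B3LYP-D3(BJ)/6-31G(d), 8.5 kcal/mol at M06-2X/6-31G(d), 9.7 kcal/mol at ωB97X-D/def2-SVP and 13.4 kcal/mol at ωB97M-V/def2-TZVP. I check each shift in turn. Going from B3LYP-D3(BJ)/def2-SVP to B3LYP-D3(BJ)/6-31G(d)//B3LYP-D3(BJ)/def2-SVP, in electronic energy in the gas phase, moves the barrier, counted from the separated molecules, by 0.7 kcal/mol: the two values count as about the same. Next, going from B3LYP-D3(BJ)/def2-SVP to M06-2X/6-31G(d)//B3LYP-D3(BJ)/def2-SVP, in electronic energy in the gas phase, moves the barrier, counted from the separated molecules, by 0.2 kcal/mol: the two values count as about the same. Last, going from B3LYP-D3(BJ)/def2-SVP to ωB97X-D/def2-SVP//B3LYP-D3(BJ)/def2-SVP, in electronic energy in the gas phase, raises the barrier, counted from the separated molecules, by 1.4 kcal/mol.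

I follow the step to its end. I write down a reaction energy that comes to -20.4 kcal/mol between the minima at the two ends of the path, in electronic energy at B3LYP-D3(BJ)/def2-SVP in the gas phase. I also write down a reaction energy that comes to -26.8 kcal/mol between the minima at the two ends of the path, in electronic energy at ωB97M-V/def2-TZVP//B3LYP-D3(BJ)/def2-SVP in the gas phase. The separated sides give a reaction energy that comes to -32.8 kcal/mol between the separate, relaxed molecules of the two sides, in electronic energy at ωB97M-V/def2-TZVP//B3LYP-D3(BJ)/def2-SVP in the gas phase.

The blind forecast of -24.0 kcal/mol for the reaction energy in electronic energy between the separate, relaxed molecules of the two sides at ωB97M-V/def2-TZVP//B3LYP-D3(BJ)/def2-SVP in the gas phase turned out 8.8 kcal/mol too high.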